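`c1nc(COc2ccc([C:5](C3CC3)=[O:4])cc2)c[nH]1.[RuH:6]<-1<-2<-3<-4<-5<-6(<-[cH]7[c]1([cH]2[cH]5[c]4([cH]37)C)C(C)C)[N](CC[NH2:1]6)S(C)(=O)=O`

The groups next to Ru6 come first: the hydride H6, and the amine nitrogen N1 with H1 on it. You asked how steep the reduction of this ketone by the ruthenium hydride complex is, and here is the step: `c1nc(COc2ccc([C:5](C3CC3)=[O:4])cc2)c[nH]1.[RuH:6]<-1<-2<-3<-4<-5<-6(<-[cH]7[c]1([cH]2[cH]5[c]4([cH]37)C)C(C)C)[N](CC[NH2:1]6)S(C)(=O)=O>>c1nc(COc2ccc([C@H:5](C3CC3)[OH:4])cc2)c[nH]1.[Ru:6]<-1<-2<-3<-4<-56([N](CC[NH:1]6)S(=O)(C)=O)<-[c]6([cH]5[cH]1[c]4(C(C)C)[cH]2[cH]36)C`. The ketone C5-O4 carries a cyclopropyl ring on C5 and an aryl ring whose ether leads to an imidazole group. The ligands of Ru6 at the start include cymene and a mesylated ethylenediamine. The step is a transfer of two hydrogens, one from ruthenium and one from nitrogen, to a carbonyl group. In the drawing C5-H6 and O4-H1 form, and Ru6-H6 and N1-H1 break. This is one step of the cycle, from a complex taken as formed. At the start and at the end the two drawn molecules form a single complex. The origin of the structures and energies is the neural network potential OrbMol v2. The aromatic ring on C5 faces the ring ligand of Ru6, and the opposite arrangement was not computed.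

The forecaster had the drawing, the kind of step, the method and a note on the starting form, but no number. The forecaster pictured one concerted but uneven step, with the hydride H6 reaching C5 first and the proton H1 following late. It judged the ketone a poor acceptor, reasoning that the ether oxygen and the cyclopropyl group pushed electron density toward the carbonyl, which raised the barrier somewhat and moved the saddle point later. It then reasoned that the mesyl group made H6 a little less hydridic, yet made H1 more acidic and helped the amido product. It also expected the aryl ring to gain a stabilising contact with the carbon-hydrogen bonds of the cymene, trimming the barrier slightly. The forecaster argued that the start already held the hydrogen bond from N1-H1 to O4, leaving the cost of association out of the barrier, and that nothing in the gas phase screened the developing charge separation. On the overall energy it reasoned that the lost conjugated carbonyl and the unsaturated metal centre were only partly repaid by the new bonds and a hydrogen bond from the alcohol to the amido nitrogen.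

Now for the calculation, which answers your question with its energies first. OrbMol v2 was fitted to ωB97M-V/def2-TZVPD, and a small network taught at this level on like steps corrected the electronic energies. Electronic energies include no zero-point energy, and a hydrogen moves in this step. Gas-phase electronic energy is meant, counted from the starting minimum. The step takes a climb of 24.5 kcal/mol to the saddle point. The barrier is counted from one conformer and arrangement of the partners, and a lower one may exist. On the barrier the forecaster offered 10.0 kcal/mol, which is 14.5 kcal/mol too low. The end lies 10.7 kcal/mol above the start. That leaves 13.8 kcal/mol for the reverse step. On the end minus the start the forecaster named 4.0 kcal/mol, which is 6.7 kcal/mol too low.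

The geometry comes next. At the saddle point the hydride lies nearer to carbon than to the metal but still bridges both, and the proton is on the move. C5-H6 is 1.23 Å at the top of the barrier, and Ru6-H6 stands at 1.92 Å at the top of the barrier. The guess for C5-H6 at the saddle point, 1.52 Å, turned out 0.29 Å too long. For Ru6-H6 at the saddle the guess stood at 1.72 Å, 0.20 Å too short. O4-H1 is 1.26 Å at the top of the barrier, and N1-H1 is 1.22 Å at the top of the barrier. The angle Ru6-H6-C5 measures 148° at the top of the barrier, and at the top of the barrier the angle N1-H1-O4 comes to 168°. At the top of the barrier O4-C5 measures 1.33 Å, and at the top of the barrier Ru6-N1 is 2.08 Å. No bond lengths are given for the start and the end, as too few were checked. A stop on the way, at an ion pair in which only the hydride has moved, is not ruled out by this method, and it would mean a second saddle point.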